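Let us put `FC(F)(F)[C:9]([S:3][CH2:2][CH:1]=[CH2:4])=[CH2:7]` on the board and start where the forecaster started. On seeing the structures, the forecaster thought of a sigmatropic shift of an allyl vinyl sulfide running in one pericyclic event. What the drawing tells us is plain enough. S3-C2 breaks, C7-C4 forms, C9-S3 rises to a double bond and C2-C1 rises to a double bond. C7-C9 drops to a single bond, and C1-C4 drops to a single bond as well. The product is `FC(F)(F)[C:9](=[S:3])[CH2:7][CH2:4][CH:1]=[CH2:2]`. The trifluoromethyl group sits on C9, the carbon that ends up doubly bonded to sulfur.

Now the reasoning toward the guesses. The forecaster reasoned that a carbon-sulfur bond is long and comparatively weak, so that stretching it should cost less than in the oxygen analogue. It reasoned that the polarizable lone pairs of sulfur would let the new double-bond character develop easily. The forecaster judged that the trifluoromethyl group acts mostly inductively, and it expected a mild lowering of the barrier from it. For the geometry, the forecaster expected a long forming carbon-carbon contact of the kind it thought typical for chair arrangements. The breaking carbon-sulfur bond should, in the forecaster's view, be clearly stretched from its starting length. The forecaster pictured both bonds as partway along, so it expected a transition state lying centrally between the two sides.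

We turn to the optimised saddle point, where the six reacting atoms form a chair-shaped ring. We take the bond that closes the carbon skeleton: the calculation finds C7-C4 measuring 2.09 Å at the transition state, on its way to C7-C4 measuring 1.56 Å at the product end of the path. On this distance, the blind forecast of 2.30 Å for C7-C4 at the transition state was 0.21 Å too long. The other sigma bond starts with S3-C2 measuring 1.86 Å at the reactant end of the path, and the saddle point has S3-C2 measuring 2.33 Å at the transition state. The forecast of 2.40 Å for S3-C2 was 0.07 Å too long, which counts as a hit.

Lengths alone do not tell us how far each bond has come, and for that we need a convention: bond orders are Wiberg bond orders in the IAO basis and charges are IAO charges, at B3LYP-D3(BJ)/def2-SVP. Within it we read a bond order of 0.45 for C7-C4 at the transition state and a bond order of 0.46 for S3-C2. In terms of progress, C7-C4 has made 47% of its change in bond order, and S3-C2 has made 51% of its change in bond order. The computed path adds a synchronicity of 0.95 at the transition state, and the path has a single stage. As to where the saddle point lies between the two ends, the blind forecast that the transition state would be central holds: the transition state is central.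

What remains is the height of the climb, and again we fix the terms before we write anything down: unless something else is named, an energy here is an electronic energy at B3LYP-D3(BJ)/def2-TZVP on geometries from B3LYP-D3(BJ)/def2-SVP in the gas phase, and a barrier is counted from the reactant at its lowest located minimum. The two sides of the reaction are linked by a reaction energy of 0.7 kcal/mol in electronic energy between the separate, relaxed molecules of the two sides at B3LYP-D3(BJ)/def2-TZVP//B3LYP-D3(BJ)/def2-SVP in the gas phase. For the climb itself the computed result is a barrier in electronic energy above the reactant at its lowest located minimum at B3LYP-D3(BJ)/def2-TZVP//B3LYP-D3(BJ)/def2-SVP in the gas phase that comes to 18.5 kcal/mol. For that quantity, the blind forecast of 26.0 kcal/mol for the barrier in electronic energy above the reactant at its lowest located minimum at B3LYP-D3(BJ)/def2-TZVP//B3LYP-D3(BJ)/def2-SVP in the gas phase was 7.5 kcal/mol too high.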